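Question: for the step `COc1cccc(-c2nc(N)n[c:3]([O-:4])c2Br)c1OC.C=C[CH2:1][Br:8]>>C=C[CH2:1][O:4][c:3]1nc(N)nc(-c2cccc(OC)c2OC)c1Br.[Br-:8]`, which bonds change, what does the transition state look like, and what is the barrier?

On the substrate, the anionic oxygen O4 sits on C3, a carbon of a six-membered ring with two nitrogens. C3 has one ring nitrogen beside it and, on its other side, the ring carbon that bears a bromine. The same ring also carries an amino group and an aryl group with two methoxy groups. In the allyl bromide, C1 is a methylene carbon that carries Br8 and is joined to the vinyl group. O4-C1 forms, C1-Br8 breaks, and Br8 leaves as bromide.

The change drawn is an SN2 attack on an alkyl halide by an aryloxide.

From the structures one would expect O4 to be a poor nucleophile for an oxygen anion, since its charge should spread into the ring and the neighbouring ring bromine should withdraw more. The forecaster reasoned that the amino group would give a little back. The forecaster judged that the anion should be quite stabilised, with the transition state near the separated partners in electronic energy. The forecaster thought that the vinyl group should stabilise the arrangement at C1. The forecaster reasoned that joining two species into one should add a free-energy cost, and it expected that cost to make up the barrier. The forecaster concluded that the weak nucleophile would keep the transition state from being very early. It expected a fairly central and somewhat loose structure, with C1-Br8 stretched and O4-C1 well beyond its final length.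

What does the calculation find at the reacting atoms? GFN2-xTB provided both the charges and the Wiberg bond orders. The reactant has a C1-Br8 distance of 1.98 Å at the start of the path. The saddle point shows O4-C1 of length 2.06 Å and C1-Br8 at 2.48 Å at the saddle. Next comes O4-C1 at 1.45 Å at the product end of the path.

The blind guess of 2.00 Å for O4-C1 at the saddle point came out 0.06 Å too short. On the breaking bond, the forecast of 2.35 Å for C1-Br8 ended up 0.13 Å too short.

The bond orders of the saddle point are O4-C1 with a bond order of 0.28, C1-Br8 with a bond order of 0.48 and C3-O4 with a bond order of 1.44.

Which partner gives up charge? The substrate has given up charge at the saddle point, and the allyl bromide has taken up charge at the saddle point.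

How high does the barrier lie? Counting starts at the isolated molecules, in gas-phase free energy (Grimme's treatment of low modes, 1 atm and 298 K), if nothing else is said.

A neural network potential named OrbMol v2 yielded both geometries and energies.

The calculation arrives at a 15.7 kcal/mol barrier. The blind guess of 12.0 kcal/mol for the barrier lay 3.7 kcal/mol too low. The step closes with a -1.7 kcal/mol reaction energy, between the separated, relaxed molecules of the two sides. The barrier rests on one starting conformer. The potential stands in for ωB97M-V in def2-TZVPD.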